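In `COC(=O)[N-:7]/[N+:9](C)=[N:3]/C.C[CH:5]=[CH2:6]>>COC(=O)[N:7]1[N:9](C)[N:3](C)[C@H:5](C)[CH2:6]1`, a methoxycarbonyl group sits on N7, a methyl group on N9 and a second methyl group on N3, while the alkene bears a methyl group on C5 and ends in a methylene carbon, C6. The step drawn here, read from left to right, is a 1,3-dipolar cycloaddition of an azimine to an alkene. The azimine `C/[N:3]=[N+:9](\C)[N-:7]C(=O)OC` is an open chain of three nitrogen atoms, N7, N9 and N3, with the formal negative charge on N7, the formal positive charge on N9 and a double bond between N9 and N3. The alkene `[CH2:6]=[CH:5]C` is propene, with its double bond between C5 and C6. Two bonds form: N3-C5 and N7-C6. N3-N9 drops to a single bond, and C5-C6 drops to a single bond. The product `COC(=O)[N:7]1[CH2:6][C@@H:5](C)[N:3](C)[N:9]1C` is uncharged at every atom. Its ring has five atoms, three nitrogens in a row closed by two carbons, and every ring bond is single. C5 is a stereocentre in the product as drawn, bearing N3, C6, the methyl group and a hydrogen. Barriers are heights above the separated molecules; the barriers told here are electronic energies, all at B3LYP-D3(BJ)/def2-SVP; the geometries are those optimised in the gas phase, and a solvent model enters by single-point energies on them. The transition state computed for this step is the endo one. In the gas phase this step's barrier is 6.7 kcal/mol; in a conductor-like polarizable continuum model of acetonitrile it is 11.7 kcal/mol, and the shift is +5.0 kcal/mol. Among the steps counted for the class, 203 in all, the same change of medium shifts the barrier by +4.1 kcal/mol in the median, and by +1.7 kcal/mol to +6.3 kcal/mol in eight of ten; this step is one of the counted; it lies within that span. For a further step that belongs to this class, the barrier in the gas phase plus 4.1 kcal/mol serves as the estimate of the one in the conductor-like model of acetonitrile, plus or minus 2.4 kcal/mol, the farthest that the span runs from its median; that margin is on the change of medium alone; the margin of this class is larger than half of its median shift (2.4 kcal/mol against 4.1 kcal/mol): in eight of ten counted steps the barrier shifts the same way, by +1.7 kcal/mol at one end and +6.3 kcal/mol at the other. On the present step 6.7 kcal/mol plus 4.1 kcal/mol comes out at 10.8 kcal/mol; the barrier computed in the conductor-like model of acetonitrile is 11.7 kcal/mol, so that 0.9 kcal/mol lies between the two, inside the margin; with nothing added the gap would be 5.0 kcal/mol. B3LYP-D3(BJ)/def2-SVP puts this step's gas-phase barrier too low: on the same geometries ωB97M-V/def2-TZVP gives 14.2 kcal/mol.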